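`COC(=O)Oc1ccc[c:6]([C:5](=O)[N:9]=[N+:8]=[N-:1])c1`

A benzene ring carries the reacting atoms in one side chain. Ring carbon C6 bears the carbonyl carbon C5, and C5 holds a doubly bonded oxygen and the nitrogen N9 of an azide group. That group is a chain of three nitrogens, N9, N8 and N1, drawn with double bonds along its length, a positive formal charge on N8 and a negative formal charge on N1. The ring has a second substituent, a methyl carbonate group joined through an oxygen atom. One ring carbon lies between the carbon bearing that oxygen and C6, so the two substituents stand meta to each other. Drawn with its labels, the reaction is `COC(=O)Oc1ccc[c:6]([C:5](=O)[N:9]=[N+:8]=[N-:1])c1>>COC(=O)Oc1ccc[c:6]([N:9]=[C:5]=O)c1.[N:8]#[N:1]`. The step drawn here, read from left to right, is a Curtius rearrangement.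

One molecule, an aroyl azide, gives two molecules, an aryl isocyanate and dinitrogen. Two bonds break and one forms. C6-C5 breaks, which separates the carbonyl carbon from the ring. N9-N8 breaks, which separates the azide chain into N9 on one side and the N8 and N1 pair on the other. C6-N9 forms in the same step, and the ring carbon that held carbon now holds nitrogen. C5-N9, drawn as a single bond in the reactant, rises to a double bond. N8-N1, drawn as a double bond in the reactant, is a triple bond in the dinitrogen molecule, and the two formal charges are gone. In the isocyanate group, N9 bears the ring and C5 bears N9 and its oxygen. The methyl carbonate group is drawn the same on both sides.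

On geometries from B3LYP-D3(BJ)/def2-SVP throughout: electronic energies in the gas phase, with barriers from the reactant at its lowest located minimum. At B3LYP-D3(BJ)/def2-SVP this step's barrier is 41.2 kcal/mol, at B3LYP-D3(BJ)/def2-TZVP 34.3 kcal/mol: a move by -6.9 kcal/mol. The 211 steps of its class computed alike show -5.7 kcal/mol in the median for that change, eight of ten between -6.8 kcal/mol and -5.2 kcal/mol: this step lies under the lower end of that span. Add the class's median to a barrier at B3LYP-D3(BJ)/def2-SVP: in eight of ten or more of these steps the sum lay within 1.1 kcal/mol of the barrier at B3LYP-D3(BJ)/def2-TZVP; on a next step of the class allow for as much. On this step itself 41.2 kcal/mol with the median added gives 35.5 kcal/mol, 1.2 kcal/mol from the 34.3 kcal/mol at B3LYP-D3(BJ)/def2-TZVP: outside that allowance; taken as it is, the barrier at B3LYP-D3(BJ)/def2-SVP misses that at B3LYP-D3(BJ)/def2-TZVP by 6.9 kcal/mol; this step is itself among the 211 steps counted.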